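`C[CH:3]=[CH2:8].C=[C:5]=[C:9](N)[CH2:7]N`

A methyl group sits on C3, an amino group sits on C9 and a second amino group sits on the neighbouring C7: `C[CH:3]=[CH2:8].C=[C:5]=[C:9](N)[CH2:7]N>>C=[C:5](/[C:9](N)=[CH:7]\N)[CH:3](C)[CH3:8]`. What changes in this step is this: a carbon-carbon bond forms, a carbon-hydrogen bond forms, a carbon-hydrogen bond breaks, a carbon-carbon single bond becomes a double bond and two carbon-carbon double bonds become single bonds; the class of this step holds steps that start from two molecules, taken from a public data set and computed anew, that share one pattern of such changes with it. The sorting looks at the changing bonds and at which of them share an atom, at nothing beyond in the molecules; the members hold up to 10 non-hydrogen atoms. One molecule, `[CH2:8]=[CH:3]C`, is propene: C3 carries the methyl group and a double bond to the end carbon C8. The other, `C=[C:5]=[C:9](N)[CH2:7]N`, is an allene whose central carbon C5 has double bonds to a methylene end and to C9, and C7 is a saturated carbon bearing its amino group and two hydrogens, one of them H7. In this step H7 leaves C7 and goes to C8: C7-H7 breaks and C8-H7 forms. C3 bonds to the central carbon of the allene, and C3-C5 is the new carbon-carbon bond. C3-C8 drops to a single bond, C9-C5 drops to a single bond, and C9-C7 rises to a double bond. At the saddle point the reacting atoms form a ring of six atoms: C3, C5, C9, C7, H7 and C8. The product is an open chain: C3 now bears C5, a hydrogen and two methyl groups, C8 being one of them, and the new C9-C7 double bond carries an amino group at each end. Gas phase, electronic energies, barriers from the separated molecules; the geometries come from B3LYP-D3(BJ)/def2-SVP. At B3LYP-D3(BJ)/def2-SVP this step's barrier is 26.3 kcal/mol, at ωB97M-V/def2-TZVP 34.4 kcal/mol: a move by +8.1 kcal/mol. That move has a median of +8.4 kcal/mol in its class (41 steps computed alike) and runs from +7.5 kcal/mol to +10.1 kcal/mol in eight of ten: this step lies inside that span. What carries over to a next step computed alike is the barrier at B3LYP-D3(BJ)/def2-SVP plus the class's median, with an allowance of 1.7 kcal/mol, as an estimate of the barrier at ωB97M-V/def2-TZVP: of the steps counted, eight of ten or more bear that out. Left as it stands, this step's 26.3 kcal/mol at B3LYP-D3(BJ)/def2-SVP lies 8.1 kcal/mol from its barrier at ωB97M-V/def2-TZVP; with the median added the sum reads 34.7 kcal/mol and misses by 0.3 kcal/mol: within the allowance. The 41 steps counted include this step.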